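Take the bonds that have to change in `CC(C)[C:3]#[CH:7].C[S:9][OH:8]>>CC(C)[C:3](=[CH2:7])[S@@:9](C)=[O:8]`: C7-H8 and C3-S9 form, and O8-H8 breaks. Read the atoms off with me. C3 carries the isopropyl group, C7 is the terminal carbon of the triple bond, and S9 bears a methyl group and O8, which holds H8. So H8 travels from oxygen to carbon, while sulfur attaches to the other carbon of the triple bond. And what becomes of C7-C3? Drawn triple on the left, it stands double on the right. The link between sulfur and oxygen, single on the left, is also drawn double on the right.

The step drawn here, read from left to right, is a syn addition of a sulfenic acid to an alkyne over five centres, giving the vinyl sulfoxide.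

What do you want to know about this step? How high is its barrier? Counted from where? And does that number stay put when you change the method, or when you surround the molecules with a continuum?

Let us fix our terms: energies are given in electronic energy at ωB97M-V/def2-TZVP//B3LYP-D3(BJ)/def2-SVP in the gas phase and a barrier is counted from the separated molecules, unless something else is named. How high, then? The calculation gives a barrier of 12.6 kcal/mol above the separated molecules, in electronic energy at ωB97M-V/def2-TZVP//B3LYP-D3(BJ)/def2-SVP in the gas phase.

Now move the zero. You can start from the separated molecules, or from the complex that the two partners form. The same saddle point also carries a barrier of 19.4 kcal/mol above the complex of the two partners, in electronic energy at ωB97M-V/def2-TZVP//B3LYP-D3(BJ)/def2-SVP in the gas phase. How far apart do the two zeros lie at the level of the geometry? Counted from the complex of the two partners the barrier in electronic energy at B3LYP-D3(BJ)/def2-SVP in the gas phase is 10.1 kcal/mol higher than counted from the separated molecules. The depth of the complex is no sharp number here: in a double-zeta basis close partners borrow each other's basis functions, and that lowers both the complex and the transition state by a few kcal/mol against the separated molecules.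

Leave the zero there and turn to the method. Keep the geometries exactly as they are, and ask what each level makes of them. In the calculation, the barrier in electronic energy above the separated molecules in the gas phase, always with the saddle point and the minima on both sides as optimised at B3LYP-D3(BJ)/def2-SVP, comes to 6.5 kcal/mol at B3LYP-D3(BJ)/def2-SVP, 4.0 kcal/mol at PBE0-D3(BJ)/def2-SVP, 15.4 kcal/mol at ωB97X-D/6-311+G(d,p) and 12.6 kcal/mol at ωB97M-V/def2-TZVP. Take the geometry's own level as your reference. Going from B3LYP-D3(BJ)/def2-SVP to PBE0-D3(BJ)/def2-SVP//B3LYP-D3(BJ)/def2-SVP, in electronic energy in the gas phase, lowers the barrier, counted from the separated molecules, by 2.5 kcal/mol. And the other way, going from B3LYP-D3(BJ)/def2-SVP to ωB97X-D/6-311+G(d,p)//B3LYP-D3(BJ)/def2-SVP, in electronic energy in the gas phase, raises the barrier, counted from the separated molecules, by 8.9 kcal/mol.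

What about a medium around the molecules? You have two solvents here, each with two continuum models. Start with the first solvent: going from the gas phase to a conductor-like polarizable continuum model of acetonitrile at B3LYP-D3(BJ)/def2-SVP, in electronic energy, raises the barrier, counted from the separated molecules, by 2.7 kcal/mol, and going from the gas phase to the SMD (solvation model based on density) continuum model of acetonitrile at B3LYP-D3(BJ)/def2-SVP, in electronic energy, raises the barrier, counted from the separated molecules, by 2.7 kcal/mol. Now the second: going from the gas phase to a conductor-like polarizable continuum model of toluene at B3LYP-D3(BJ)/def2-SVP, in electronic energy, raises the barrier, counted from the separated molecules, by 1.6 kcal/mol, and going from the gas phase to the SMD (solvation model based on density) continuum model of toluene at B3LYP-D3(BJ)/def2-SVP, in electronic energy, raises the barrier, counted from the separated molecules, by 1.6 kcal/mol.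

Where does the step lead? The step shows a reaction energy of -15.9 kcal/mol between the minima at the two ends of the path, in electronic energy at B3LYP-D3(BJ)/def2-SVP in the gas phase. The step has a reaction energy of -23.3 kcal/mol between the minima at the two ends of the path, in electronic energy at ωB97M-V/def2-TZVP//B3LYP-D3(BJ)/def2-SVP in the gas phase.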